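Take the step as drawn: `[Pd+:1]<-1([CH2:6][CH2:5]c2c(cccn2)C(c2nc(O)[nH]c2CC)=O)<-[P:3](C(C)C)(C(C)C)CC[P:4]1(C(C)C)C(C)C>>[PdH+:1]<-1<-2(<-[CH2:6]=[CH:5]2c2c(cccn2)C(c2c(CC)[nH]c(O)n2)=O)<-[P:4](C(C)C)(CC[P:3]1(C(C)C)C(C)C)C(C)C`. Start at the far end, at the five-membered ring with two nitrogens, which carries a hydroxyl group and an ethyl group on its carbons. A ketone carbonyl joins that ring to a pyridine ring. The pyridine carbon beside the ring nitrogen holds a chain of two carbons, C5 and then C6, and C6 is bonded to Pd1. C5 also carries H5, one of its two hydrogens. What happens here is the loss of a beta hydrogen from a cationic palladium alkyl to the metal. What else sits on the metal? In the starting complex Pd1 bears bis(diisopropylphosphino)ethane. Both energies and geometries stem from OrbMol v2 (a neural network potential). What balances the charge? The system is a cation with one charge, treated without a counterion. Which bonds change? In the drawing Pd1-H5 forms while C5-H5 breaks; C5 joins Pd1 as part of the bound alkene. The ketone and both rings keep their bonds throughout. What holds H5 before it moves? At the start H5 and C5 are held by Pd1 in an agostic contact that is not drawn. Which groups face each other across the metal? On Pd1, C6 lies opposite P3 at the start and the former H5 opposite P4 at the end; forms with the ligands rearranged were left out. How far does H5 travel on its way across? Before the step C5-H5 is 1.19 Å, at the transition state 1.71 Å. Pd1-H5 is 1.59 Å in the transition structure and 1.57 Å after the step. Now take the carbons on the metal. Pd1-C5 moves from 2.30 Å before the step to 2.26 Å in the transition structure. Pd1-C6 is 2.04 Å before the step, 2.16 Å at the transition state and 2.28 Å after the step. The chain itself comes next. At the transition state C6-C5 is 1.40 Å; it is 1.50 Å before the step and 1.37 Å after the step. The two phosphorus atoms finish the geometry. Pd1-P4 passes from 2.25 Å before the step to 2.33 Å in the transition structure and to 2.37 Å after the step. Pd1-P3 is 2.34 Å before the step, 2.28 Å in the transition state and 2.24 Å after the step. OrbMol v2 approximates ωB97M-V/def2-TZVPD; a small network trained at that level on similar steps corrected the electronic energies. With the shape in hand, turn to the energy profile. The scale is gas-phase electronic energy, from the starting minimum. The hydrogen shift takes a climb of 5.6 kcal/mol to the saddle point. The path was traced from a single starting conformer. The step ends 4.4 kcal/mol above its start. Two cautions go with these energies. In one direction, forward or back, the barrier is near the error of the method. The electronic energies hold no zero-point energy, while a hydrogen moves in this step.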